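The ring of atoms in which the bonds change has four members at the saddle point, all of them carbon, and the reaction as drawn places them: `C=[CH:4][CH:3]=O.C/[CH:1]=[CH:6]\O>>C=[CH:4][CH:1](C)[CH:6](O)[CH:3]=O`.

The steps of one class all share one pattern of changing bonds between the same elements; in this step two carbon-carbon bonds form, a carbon-carbon bond breaks and a carbon-carbon double bond becomes a single bond; the members are steps that start from two molecules, taken from a public data set and computed anew. For the class it counts which bonds change and which of them share an atom, nothing else in the molecules; no member has more than 10 non-hydrogen atoms.

What are the two molecules? The first, `C=[CH:4][CH:3]=O`, is a chain of three carbons. C3 is its aldehyde carbon, bearing the oxygen and one hydrogen. C4, next to it, bears one hydrogen and a terminal methylene joined to it by a double bond. The second, `C/[CH:1]=[CH:6]\O`, is an enol. C6 bears the hydroxyl group and one hydrogen, and C1 bears a methyl group and one hydrogen.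

Which bonds change, and between which atoms? The bond C3-C4, the link between the aldehyde group and the vinyl group, breaks. The new bond C6-C3 joins the aldehyde carbon to the hydroxyl-bearing carbon of the enol. The new bond C1-C4 joins the vinyl group to the methyl-bearing carbon. In the same step C6-C1 drops to a single bond.

What is new in the product? In `C=[CH:4][CH:1](C)[CH:6](O)[CH:3]=O`, C6 bears the aldehyde group beside its hydroxyl group, and C1 bears the vinyl group beside its methyl group.

The two barriers are taken from the separated molecules; one level serves throughout, B3LYP-D3(BJ)/def2-SVP, for geometries and harmonic frequencies too; free energies are for ideal gases at 1 atm each, 298.15 K; in this class two molecules meet at the saddle point.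

A free energy of activation holds more than the electronic barrier: the changes in zero-point energy and thermal enthalpy, and the entropy change times minus the temperature.

+14.3 kcal/mol: that is the correction of this step, whose barrier is 53.2 kcal/mol in electronic energy and 67.5 kcal/mol in free energy.

Two molecules become one unit at the saddle point, so free motion turns into vibration: the entropy term alone comes to +14.5 kcal/mol.

186 steps counted for the class: a median correction of +13.8 kcal/mol, four in five between +12.2 kcal/mol and +15.2 kcal/mol; this step's correction lies inside that range.

With only the electronic barrier of a further step in hand: add 13.8 kcal/mol, keep 1.6 kcal/mol as margin; at least four of five counted steps lay inside.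

Here: 67.0 kcal/mol by the sum, 67.5 kcal/mol by the calculation: 0.5 kcal/mol apart, inside the margin.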